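Two bonds have to be made and two broken in `FC(F)[CH2:6][OH:1].C[C:9](COC(F)(F)F)=[O:7]>>FC(F)[CH:6]=[O:1].C[C@@H:9](COC(F)(F)F)[OH:7]`: H6-C9 and H1-O7 form, H6-C6 and O1-H1 break. H6 passes from carbon to carbon, H1 from oxygen to oxygen. C6-O1 gains double-bond character and C9-O7 drops to a single bond, so C6 ends as the carbonyl carbon and C9 ends as a stereocentre carrying the former H6. The step drawn here, read from left to right, is an uncatalysed transfer of two hydrogens from an alcohol to a carbonyl group.

A sceptic asks what a single figure for this step can mean. Height of what, in which kind of energy, and above which starting state? Those answers have to be fixed before any figure is worth quoting. The convention here: unless something else is named, barriers are counted from the separated molecules and given in electronic energy, in the gas phase, at ωB97M-V/def2-TZVP//B3LYP-D3(BJ)/def2-SVP. For the saddle point of this step the calculation gives a barrier of 33.0 kcal/mol in electronic energy above the separated molecules at ωB97M-V/def2-TZVP//B3LYP-D3(BJ)/def2-SVP in the gas phase.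

That figure treats the nuclei as motionless. What do their vibrations change? Zero-point motion brings a barrier of 30.0 kcal/mol in electronic energy with zero-point energy above the separated molecules at ωB97M-V/def2-TZVP//B3LYP-D3(BJ)/def2-SVP in the gas phase. And the heat content? The step has a barrier of 29.4 kcal/mol in enthalpy above the separated molecules at ωB97M-V/def2-TZVP//B3LYP-D3(BJ)/def2-SVP in the gas phase. The free energy of activation is the gap in Gibbs energy between the saddle point and the starting state: the enthalpy of activation minus temperature times the entropy of activation. Here the step shows a barrier of 42.8 kcal/mol in free energy (harmonic, 1 atm) above the separated molecules at ωB97M-V/def2-TZVP//B3LYP-D3(BJ)/def2-SVP in the gas phase. Does the handling of the low modes touch that figure? The computed value becomes a barrier of 43.8 kcal/mol in free energy (low modes after Grimme, 1 atm) above the separated molecules at ωB97M-V/def2-TZVP//B3LYP-D3(BJ)/def2-SVP in the gas phase. And the standard state? With the harmonic modes the step has a barrier of 40.9 kcal/mol in free energy (harmonic, 1 M) above the separated molecules at ωB97M-V/def2-TZVP//B3LYP-D3(BJ)/def2-SVP in the gas phase, and with the Grimme treatment it has a barrier of 41.9 kcal/mol in free energy (low modes after Grimme, 1 M) above the separated molecules at ωB97M-V/def2-TZVP//B3LYP-D3(BJ)/def2-SVP in the gas phase.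

Every figure so far stands on the separated molecules. Two molecules that meet can also form a complex, and that minimum at the reactant end of the path is a starting point of its own. Counted from it, the step has a barrier of 40.0 kcal/mol in electronic energy above the complex of the two partners at ωB97M-V/def2-TZVP//B3LYP-D3(BJ)/def2-SVP in the gas phase. The free-energy count from the same minimum comes to a barrier of 37.1 kcal/mol in free energy (low modes after Grimme, 1 M) above the complex of the two partners at ωB97M-V/def2-TZVP//B3LYP-D3(BJ)/def2-SVP in the gas phase. How far apart do the two zeros lie? Counted from the complex of the two partners the barrier in electronic energy at B3LYP-D3(BJ)/def2-SVP in the gas phase is 11.7 kcal/mol higher than counted from the separated molecules. One caution: in a basis of this size each partner borrows the other's basis functions once the two are close, which lowers the complex and the transition state by a few kcal/mol against the separated molecules (basis-set superposition).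

Where does the step lead? The path has a reaction energy of 14.5 kcal/mol in electronic energy between the minima at the two ends of the path at B3LYP-D3(BJ)/def2-SVP in the gas phase. It also has a reaction energy of 13.1 kcal/mol in electronic energy between the minima at the two ends of the path at ωB97M-V/def2-TZVP//B3LYP-D3(BJ)/def2-SVP in the gas phase.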